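`O=[C:3]([N:5]=[N+:2]=[N-:8])[c:6]1ccccc1Cl`

Look at the left-hand structure with me and start at the carbonyl carbon, C3. It carries three partners: the oxygen, the ring carbon C6 and the azide nitrogen N5. What sits next to these atoms? C6 belongs to a benzene ring, and on the ring carbon next to C6 stands a chlorine atom. Beyond N5 the azide chain runs on to N2, which bears the formal positive charge, and ends at N8, which bears the formal negative charge. N5 has a double bond to N2, and N2 has a double bond to N8.

Now write the reaction out: `O=[C:3]([N:5]=[N+:2]=[N-:8])[c:6]1ccccc1Cl>>[N:8]#[N:2].O=[C:3]=[N:5][c:6]1ccccc1Cl`.

What has to happen? Compare the two sides atom by atom. On the right, N2 and N8 stand alone as dinitrogen, so N5-N2 breaks. N5 stays in the organic product, where it is bonded to both C3 and C6. So C6-N5 forms and C6-C3 breaks: the ring with its chlorine passes from carbon to nitrogen. C3-N5, a single bond on the left, rises to a double bond in the isocyanate. N2-N8, drawn double on the left, is a triple bond in dinitrogen. That makes two bonds that break, one that forms and two that change order, all in one step as the reaction is written. Where does the ring end up? On N5, the very atom that parts with N2. C3 finishes with two double bonds, one to oxygen and one to N5, and with no bond to the ring. The chlorine keeps its place on the ring throughout. How high is the saddle point on this path?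

Energies are electronic, at B3LYP-D3(BJ)/def2-SVP; the barrier is counted from the minimum at the reactant end of the path; each number in a solvent rests on single points at the gas-phase geometries and is set against the gas phase; 0.5 kcal/mol or less counts as about the same. The calculation finds a barrier of 35.8 kcal/mol in the gas phase. For acetonitrile, the conductor-like model lowers the barrier by 2.3 kcal/mol; SMD lowers it by 1.7 kcal/mol. The oxygen stays on C3 on both sides of the arrow. For toluene, the conductor-like model lowers the barrier by 1.2 kcal/mol; SMD lowers it by 0.6 kcal/mol. N2 and N8 leave as one molecule. Acetonitrile leaves the barrier 1.1 kcal/mol below where toluene leaves it, both in the conductor-like model. Charges are IAO charges. The labelled atoms are C3, the carbonyl carbon; C6, the ring carbon bonded to it; and N5, N2 and N8, the three azide nitrogens: at them C6-N5 forms, C6-C3 and N5-N2 break, C3-N5 rises to a double bond and N2-N8 ends as the triple bond of dinitrogen. The labelled atoms bear 0.37 e less charge, whatever its sign, at the transition state than at the reactant end of the path. Take 100 steps computed alike whose labelled atoms bear over 0.10 e less charge, signs aside, at the transition state: acetonitrile in the conductor-like model lowers the barrier in 31 of them, leaves it about the same in 38 and raises it in 31; this step is among the 31 with the lower barrier; in SMD acetonitrile lowers this step's barrier. B3LYP-D3(BJ)/def2-SVP puts this step's gas-phase barrier too high: on the same geometries ωB97M-V/def2-TZVP gives 26.4 kcal/mol.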